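Pair to compare: `COC(=O)[C:3]1=[CH:9][C:2](=O)[C:5](=[O:8])[N:6]1C` and `CC(C)[C:3]1=[CH:9][C:2](=O)[C:5](=[O:8])[N:6]1C`. Each is a five-membered ring. N6 carries a methyl group, C3 and C9 share a double bond, and C2 and C5 are adjacent carbonyl carbons, with C5 bonded to N6. The one change is the group on C3: methoxycarbonyl in one member, isopropyl in the other.

In the step, N6-C5 and C5-C2 break, and C5 leaves with O8 as carbon monoxide. N6-C3 rises to a double bond, C9-C3 drops to a single bond, C2-C9 rises to a double bond, and C5-O8 rises to a triple bond. That leaves an imine at C3 and a ketene at C2. The varied group stands on an atom that keeps all its neighbours while two of its bonds change order, and that atom is bonded to N6, one end of a breaking bond.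

From the structures the forecaster reasoned that the ester group would stabilize the reactant through conjugation with the C9-C3 double bond and, mistakenly, with the nitrogen lone pair, which in fact cannot delocalize into an ester on C3. It reasoned that this conjugation should be lost along the path, which should raise the barrier of the methoxycarbonyl member. The forecaster pictured the isopropyl group and the methyl group on N6 moving apart on the way to the transition state, and it thought that mild donation from the isopropyl group should support the developing imine at C3. The forecaster expected the isopropyl member to have the lower barrier and also estimated the gap.

Energies are given in electronic energy at ωB97M-V/def2-TZVP//B3LYP-D3(BJ)/def2-SVP in the gas phase, unless something else is named, and a barrier is counted from the minimum at the reactant end of the path. On the order of the two barriers, the blind forecast that the isopropyl member would have the lower barrier does not hold: the barrier in electronic energy above the minimum at the reactant end of the path at ωB97M-V/def2-TZVP//B3LYP-D3(BJ)/def2-SVP in the gas phase for the isopropyl member, 44.7 kcal/mol, is higher than that for the methoxycarbonyl member, 43.6 kcal/mol. The blind forecast of 2.0 kcal/mol for the gap by which the isopropyl member would lie below the other, both barriers taken in electronic energy above the minimum at the reactant end of the path at ωB97M-V/def2-TZVP//B3LYP-D3(BJ)/def2-SVP in the gas phase, came out 3.1 kcal/mol too large. In the calculation, the barrier in electronic energy above the minimum at the reactant end of the path at ωB97M-V/def2-TZVP//B3LYP-D3(BJ)/def2-SVP in the gas phase of the isopropyl member lies 1.1 kcal/mol above that of the methoxycarbonyl member.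

Now each member's transition state. By bond order is meant the Wiberg bond order in the IAO basis, by charge the IAO charge, at B3LYP-D3(BJ)/def2-SVP. N6 is bonded directly to C3. The bond to look at now is N6-C5. Here the two members are about the same in the N6-C5 distance and the charge on C2, all at the transition state. The other breaking bond is C5-C2, and for this one C5-C2 at the transition state of the isopropyl member, 2.35 Å, is longer than that bond at the transition state of the methoxycarbonyl member, 2.27 Å. Back on the atom beside the varied group, the charge on N6 at the transition state of the isopropyl member, -0.23 e, is more negative than that at the transition state of the methoxycarbonyl member, -0.20 e. Placed along the path, the transition state is late in both members.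

Both members end as an open-chain ketene plus carbon monoxide: `C/N=C(/C=C=O)C(=O)OC` or `C/N=C(/C=C=O)C(C)C`, each with `[C-]#[O+]`. For the two ends of the path, the reaction energy in electronic energy between the minima at the two ends of the path at ωB97M-V/def2-TZVP//B3LYP-D3(BJ)/def2-SVP in the gas phase for the methoxycarbonyl member, 28.4 kcal/mol, is lower than that for the isopropyl member, 31.2 kcal/mol.

And the C5-C2 distance at the transition state, does it go along with the barrier?

In this pair the lower barrier in electronic energy above the minimum at the reactant end of the path at ωB97M-V/def2-TZVP//B3LYP-D3(BJ)/def2-SVP in the gas phase goes with the shorter C5-C2 distance at the transition state.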